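`C1CC12[CH:4]=[CH:7][CH:5]=[CH:9]2.c1cc(C[CH:3]=[O:6])co1`

What can be trusted before any energy is in hand? Only the drawing. C3 is an aldehyde carbon, double-bonded to O6 and carrying a methylene that leads to a furan ring. C4 and C9 are the two ends of a diene held in a five-membered ring, and each stands next to a ring carbon that is spiro to a cyclopropane. The step as drawn is `C1CC12[CH:4]=[CH:7][CH:5]=[CH:9]2.c1cc(C[CH:3]=[O:6])co1>>c1cc(C[C@H:3]2[C@H:4]3C4(CC4)[C@H:9]([CH:5]=[CH:7]3)[O:6]2)co1`. The step drawn here, read from left to right, is a hetero-Diels-Alder reaction of a diene with a heterodienophile. C4-C3 and C9-O6 are the two bonds that form. C3-O6 drops to a single bond. C4-C7 and C5-C9 each drop to a single bond, and C7-C5 rises to a double bond. At the transition state the reacting atoms form a ring of six atoms, and the path is exo.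

What would one predict from this drawing alone? The forecaster reasoned that a diene locked in its ring would help. The forecaster judged that a plain aliphatic aldehyde would be a poor partner with no acid on its oxygen. It expected a saddle point above that of an activated alkene and below that of an open-chain diene. The forecaster argued that giving up a carbonyl pi bond would pay less than the all-carbon case. It reasoned that the bridged product would carry a new cost at its bridgeheads. The step should then release only a moderate amount of energy.

A barrier means nothing until its terms are fixed. Here, unless something else is named, barriers are counted from the separated molecules and given in electronic energy, in the gas phase, at ωB97M-V/def2-TZVP//B3LYP-D3(BJ)/def2-SVP. On those terms the calculation arrives at a barrier of 23.8 kcal/mol at ωB97M-V/def2-TZVP//B3LYP-D3(BJ)/def2-SVP in the gas phase, in electronic energy, above the separated molecules. The blind forecast of 27.0 kcal/mol for the barrier in electronic energy above the separated molecules at ωB97M-V/def2-TZVP//B3LYP-D3(BJ)/def2-SVP in the gas phase lies 3.2 kcal/mol over the calculated value.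

But is that bare electronic figure the one to quote? With the zero-point term included, the saddle point stands at a barrier of 25.6 kcal/mol at ωB97M-V/def2-TZVP//B3LYP-D3(BJ)/def2-SVP in the gas phase, in electronic energy with zero-point energy, above the separated molecules. Enthalpy brings a barrier of 24.8 kcal/mol at ωB97M-V/def2-TZVP//B3LYP-D3(BJ)/def2-SVP in the gas phase, in enthalpy, above the separated molecules. The free energy of activation is the free-energy gap between the saddle point and the separated molecules, the quantity that enters the rate constant of transition-state theory. What does that quantity come to? The harmonic treatment yields a barrier of 39.1 kcal/mol at ωB97M-V/def2-TZVP//B3LYP-D3(BJ)/def2-SVP in the gas phase, in free energy (harmonic, 1 atm), above the separated molecules. The treatment of the low modes matters too, and with it the calculation reaches a barrier of 39.6 kcal/mol at ωB97M-V/def2-TZVP//B3LYP-D3(BJ)/def2-SVP in the gas phase, in free energy (low modes after Grimme, 1 atm), above the separated molecules. A change of standard state brings a barrier of 37.2 kcal/mol at ωB97M-V/def2-TZVP//B3LYP-D3(BJ)/def2-SVP in the gas phase, in free energy (harmonic, 1 M), above the separated molecules. The low-mode treatment on that same standard state brings a barrier of 37.7 kcal/mol at ωB97M-V/def2-TZVP//B3LYP-D3(BJ)/def2-SVP in the gas phase, in free energy (low modes after Grimme, 1 M), above the separated molecules.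

What if only the method is varied, with the structures kept? On the geometries optimised at B3LYP-D3(BJ)/def2-SVP, the saddle point's and those of the minima on both sides, the barrier in electronic energy above the separated molecules in the gas phase comes to 20.2 kcal/mol at B3LYP-D3(BJ)/def2-SVP, 28.6 kcal/mol at B3LYP/6-31G(d), 25.7 kcal/mol at ωB97X-D/def2-TZVP and 23.8 kcal/mol at ωB97M-V/def2-TZVP. Two of these can be compared directly with the geometry's own level. Set against B3LYP-D3(BJ)/def2-SVP, B3LYP/6-31G(d)//B3LYP-D3(BJ)/def2-SVP raises the barrier, counted from the separated molecules, by 8.4 kcal/mol; both barriers are in electronic energy in the gas phase. Likewise, set against B3LYP-D3(BJ)/def2-SVP, ωB97X-D/def2-TZVP//B3LYP-D3(BJ)/def2-SVP raises the barrier, counted from the separated molecules, by 5.5 kcal/mol; both barriers are in electronic energy in the gas phase.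

The last question concerns the surroundings. The barrier, counted from the separated molecules, moves by 0.6 kcal/mol on the way from the gas phase into a conductor-like polarizable continuum model of acetonitrile, at B3LYP-D3(BJ)/def2-SVP, in electronic energy: the two values count as about the same. Next in line, the barrier, counted from the separated molecules, rises by 2.0 kcal/mol on the way from the gas phase into the SMD (solvation model based on density) continuum model of acetonitrile, at B3LYP-D3(BJ)/def2-SVP, in electronic energy. The other solvent also comes with two models. The barrier, counted from the separated molecules, moves by 0.4 kcal/mol on the way from the gas phase into a conductor-like polarizable continuum model of toluene, at B3LYP-D3(BJ)/def2-SVP, in electronic energy: the two values count as about the same. Finally, the barrier, counted from the separated molecules, rises by 1.9 kcal/mol on the way from the gas phase into the SMD (solvation model based on density) continuum model of toluene, at B3LYP-D3(BJ)/def2-SVP, in electronic energy.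

Where does the step lead? The calculation assigns it a -8.4 kcal/mol reaction energy at ωB97M-V/def2-TZVP//B3LYP-D3(BJ)/def2-SVP in the gas phase, in electronic energy, between the separate, relaxed molecules of the two sides. The path itself ends with a -2.8 kcal/mol reaction energy at ωB97M-V/def2-TZVP//B3LYP-D3(BJ)/def2-SVP in the gas phase, in electronic energy, between the minima at the two ends of the path. A second figure is a 1.6 kcal/mol reaction energy at B3LYP-D3(BJ)/def2-SVP in the gas phase, in electronic energy, between the minima at the two ends of the path. The blind forecast of -13.0 kcal/mol for the reaction energy in electronic energy between the separate, relaxed molecules of the two sides at ωB97M-V/def2-TZVP//B3LYP-D3(BJ)/def2-SVP in the gas phase lies 4.6 kcal/mol under the calculated value.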